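Two bonds have to be made in `CCC/[C:2](C)=[S+:8]/[O-:5].C[C:6]#[C:9]CC#N>>CCC[C@@:2]1(C)[S:8][O:5][C:9](CC#N)=[C:6]1C`, C2-C6 and O5-C9, and no pair of atoms bonded in the reactants is parted in the product. The step drawn here, read from left to right, is a 1,3-dipolar cycloaddition of a sulfine (a thiocarbonyl oxide) to an alkyne. This sulfine has two forms, and this step starts from the one with the larger group on carbon across from the oxygen; its barrier and reaction energy count from that form alone. In the sulfine `CCC/[C:2](C)=[S+:8]/[O-:5]`, C2 is doubly bonded to S8 and carries a methyl group and an unbranched propyl group. S8 bears the positive formal charge and is singly bonded to O5, which bears the negative formal charge. The alkyne `C[C:6]#[C:9]CC#N` joins C6 and C9 by a triple bond; C6 carries a methyl group, and C9 carries a methylene group that ends in the cyano group. The product `CCC[C@@:2]1(C)[S:8][O:5][C:9](CC#N)=[C:6]1C` contains a five-membered ring with the atoms in the sequence C2, S8, O5, C9, C6, and it carries no formal charge. C2-S8 drops to a single bond. C6-C9 is a double bond in the product. C2 is a stereocentre there, drawn with one defined configuration. Every barrier is taken from the separated molecules; the level is B3LYP-D3(BJ)/def2-SVP throughout, and the kind of energy is electronic; a solvent model enters by single points alone, on the geometries optimised in the gas phase. The barrier of this step is 14.4 kcal/mol in the gas phase, 16.5 kcal/mol in a conductor-like polarizable continuum model of toluene: a change of +2.1 kcal/mol. In the class as counted, 695 steps, a median shift of +1.7 kcal/mol is found, and a span of +0.9 kcal/mol to +2.3 kcal/mol for eight of ten; this step belongs to those counted and lies within that span. Should a further step of the class come up, the class's rule gives that step's barrier in the conductor-like model of toluene as the one in the gas phase plus 1.7 kcal/mol; the margin that goes with the estimate is 0.8 kcal/mol (so far does the span reach from its median); such a margin leaves the continuum model's own error aside. This step's barrier by the rule is 14.4 kcal/mol plus 1.7 kcal/mol, which is 16.1 kcal/mol; the barrier computed in the conductor-like model of toluene is 16.5 kcal/mol; the two lie 0.4 kcal/mol apart, inside the margin; had nothing been added, 2.1 kcal/mol would lie between the two. A basis as small as def2-SVP describes oxidised sulfur poorly. B3LYP-D3(BJ)/def2-SVP puts this step's gas-phase barrier too low: on the same geometries ωB97M-V/def2-TZVP gives 24.1 kcal/mol.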